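`Br[C:8]([CH:1]=[CH2:4])=[CH2:2].COC(=O)OC[CH:7]=[O:3]>>COC(=O)OC[C@@H:7]1[CH2:2][C:8](Br)=[CH:1][CH2:4][O:3]1`

`Br[C:8]([CH:1]=[CH2:4])=[CH2:2].CCOC[CH:7]=[O:3]>>CCOC[C@@H:7]1[CH2:2][C:8](Br)=[CH:1][CH2:4][O:3]1`

Each of the two reactions drawn here, read from left to right, is a hetero-Diels-Alder reaction of a diene with a heterodienophile.

Both the methoxycarbonyloxy member and the ethoxy member start from one diene, a chain of four carbons running C2, C8, C1, C4, with double bonds C2-C8 and C1-C4 and a bromine atom on C8. The partner in each is an aldehyde whose carbonyl group, C7 and O3, is the heterodienophile. Two bonds form: C2-C7 joins the diene's end at C2 to the carbonyl carbon, and C4-O3 joins its other end at C4 to the carbonyl oxygen. No bond breaks outright. C2-C8, C1-C4 and C7-O3 each drop to a single bond, and C8-C1 rises to a double bond. The aldehydes differ in one group. C7 carries a methylene carbon in both, and that carbon bears the methoxycarbonyloxy group in the methoxycarbonyloxy member and the ethoxy group in the ethoxy member, each bound through an oxygen atom. The changed group thus sits on the atom next to C7, and it gains no bond and loses none. Each product is a ring of six atoms, O3, C7, C2, C8, C1 and C4, with a double bond C8-C1, the bromine atom on C8, and the methylene carbon and its group as a side chain on C7.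

Each structure is the one optimised at B3LYP-D3(BJ)/def2-SVP, whatever the level of its energy; the barriers are given in electronic energy, in the gas phase; the zero of both barriers is the separated molecules; two barriers that lie 1.0 kcal/mol or less apart count as too close to call. At B3LYP-D3(BJ)/def2-SVP, the methoxycarbonyloxy member has a barrier of 16.5 kcal/mol and the ethoxy member one of 14.7 kcal/mol; between the two lies a gap of 1.8 kcal/mol, the ethoxy member being the lower. At ωB97M-V/def2-TZVP the calculation gives 22.3 kcal/mol for the methoxycarbonyloxy member and 21.1 kcal/mol for the ethoxy member, a gap of 1.2 kcal/mol with the ethoxy member as the lower. From B3LYP-D3(BJ)/def2-SVP to ωB97M-V/def2-TZVP the methoxycarbonyloxy member's barrier moves by +5.8 kcal/mol and the ethoxy member's by +6.4 kcal/mol: the gap (the ethoxy member's barrier less the methoxycarbonyloxy member's) goes from -1.8 kcal/mol to -1.2 kcal/mol and so moves by 0.6 kcal/mol. Over 761 counted pairs, made of 832 reactions of this class, barriers move by 5.4 kcal/mol in the median, gaps by 0.5 kcal/mol, each taken without its sign; in eight of ten pairs the gap moves by 1.0 kcal/mol at most; among the 535 pairs with a called gap at B3LYP-D3(BJ)/def2-SVP the order is the same at ωB97M-V/def2-TZVP for 495, the other way round for 1 and too close to call for 39; this pair is among those counted. Turning to a further pair of the class, take the gap at B3LYP-D3(BJ)/def2-SVP as the estimate of the gap at ωB97M-V/def2-TZVP, usually to within 1.0 kcal/mol; the barriers themselves move at least twice as far: 5.4 kcal/mol in the median against 0.5 kcal/mol; these numbers are on the change of level alone, not on how true either level is. Here the gap moves by 0.6 kcal/mol, which is within the allowance of 1.0 kcal/mol; and the order stands: the lower barrier is the ethoxy member's at B3LYP-D3(BJ)/def2-SVP and at ωB97M-V/def2-TZVP.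

How often such an estimate holds was counted on some computed cases of the class; for further cases it may hold less often.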